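`s1c(n[c:7](c1)[O-:2])Nc1sccn1.c1(ccc(cc1)F)[CH2:1][Br:6]`

Study notes on one step, read off the drawing. O2 carries the formal negative charge and sits on C7 of the substrate, `s1c(n[c:7](c1)[O-:2])Nc1sccn1`. C7 is a ring carbon, with a ring nitrogen on one side and a ring carbon bearing hydrogen on the other. The substrate has two five-membered rings, each with one sulfur and one nitrogen, linked through an amine nitrogen that bears a hydrogen. In the fluorobenzyl bromide, `c1(F)ccc(cc1)[CH2:1][Br:6]`, C1 is a methylene carbon holding Br6 and a benzene ring, and that ring has fluorine para to C1.

The whole step as drawn: `s1c(n[c:7](c1)[O-:2])Nc1sccn1.c1(ccc(cc1)F)[CH2:1][Br:6]>>c1[c:7](nc(Nc2sccn2)s1)[O:2][CH2:1]c1ccc(F)cc1.[Br-:6]`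

The drawing shows an SN2 attack on an alkyl halide by an aryloxide.

O2-C1 forms and C1-Br6 breaks. In the products O2 joins C7 to C1, and Br6 stands alone as bromide, carrying the negative charge.

Open points for the transition state. How long are these two bonds there? What bond order does each carry? How straight is the line through C1? Which molecule gives up charge? What is the barrier?

For reference, the computed structures have C1-Br6 measuring 1.99 Å in the path's first minimum and an O2-C1 distance of 1.44 Å at the path's end. Now the two bonds at the transition state. The computed structure shows O2-C1 at 2.09 Å and C1-Br6 at 2.47 Å at the transition state. As for the line through C1, the geometry has O2-C1-Br6 at 165° at the transition state.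

Next, the bonding in those two contacts. A note for later reading: GFN2-xTB supplied charges and Wiberg bond orders. The computation yields O2-C1 with a bond order of 0.27 at the saddle point and C1-Br6 with a bond order of 0.48.

The drawing gives O2-C7 one line on both sides of the arrow. What does the computed bond carry at the saddle point? Here the numbers give O2-C7 with a bond order of 1.33.

Now the question of which molecule gives electrons and which receives them. In the computed structure, the substrate has given up charge at the transition state, and the fluorobenzyl bromide has taken up charge at the saddle point.

That leaves the height of the step.

A neural network potential named OrbMol v2 yielded both geometries and energies.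

For the energy, the zero is the two partners' complex, with gas-phase electronic energy, except where stated.

This step has a barrier that comes to 11.6 kcal/mol. The barrier is that of one initial conformer. The potential mimics ωB97M-V with def2-TZVPD.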